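The question: for the step `[O-:6][c:9]1[n+](c2c(nn1)C(C)(OC2(C)C)C)[O-].c1cc(ccc1[CH2:5][Br:8])F>>[O-][n+]1[c:9]([O:6][CH2:5]c2ccc(cc2)F)nnc2c1C(OC2(C)C)(C)C.[Br-:8]`, how large is the barrier, and how long are O6-C5 and C5-Br8 at the saddle point?

The forecaster pictured the anionic oxygen O6 attacking C5 from the rear. It reasoned that the charge on O6 would be spread into the electron-poor ring, so this oxygen should be a poor nucleophile. The forecaster thought that the ring nitrogens beside C9 would pull density away and that the oxygen would give up its charge reluctantly. The forecaster expected the benzylic carbon to help by stabilising the transition state through the attached ring. Bromide should be a good leaving group. It argued that contacts between the anion and the benzylic and ring hydrogens would be partly given up at the saddle point, and that the free-energy correction would add slightly to the barrier. The forecaster concluded that a weak nucleophile and a benzylic centre would place the incoming oxygen at some distance from C5 and stretch the departing bromine beyond its normal length.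

The step is an SN2 attack on an alkyl halide by an aryloxide. As drawn, the substrate `n1c2C(C)(C)OC(c2[n+]([O-])[c:9]([O-:6])n1)(C)C` carries O6 on C9 of a six-membered ring, and the fluorobenzyl bromide `c1(ccc(F)cc1)[CH2:5][Br:8]` carries Br8 on C5. In the product `C1(C)(c2c(C(C)(O1)C)nn[c:9]([n+]2[O-])[O:6][CH2:5]c1ccc(cc1)F)C`, O6 is bonded to C5, and bromide stands apart. One bond forms, O6-C5, and one breaks, C5-Br8. The fused five-membered ring with its four methyl groups is the same on both sides of the arrow.

How high is the barrier? Behind both geometries and energies stands a neural network potential, OrbMol v2. Energies are gas-phase free energy (1 atm, 298 K, low modes treated after Grimme), counted from the partners' complex, save where noted. For this step the calculation returns a barrier of 20.0 kcal/mol, and the blind forecast of 15.0 kcal/mol for the barrier was 5.0 kcal/mol too low. One initial conformer lies behind the barrier.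

How far have the bonds changed at the transition state? GFN2-xTB provided both the charges and the Wiberg bond orders. The optimised structure shows O6-C5 with a bond order of 0.39 at the transition state and C5-Br8 with a bond order of 0.36. Next to them stands C9-O6 with a bond order of 1.36. Across the two molecules, the substrate has given up charge at the saddle point, and the fluorobenzyl bromide has taken up charge at the transition state.

Lengths come next, beginning with O6-C5 of length 1.48 Å at the path's end. Against that stands O6-C5 measuring 1.90 Å in the transition state, and the forecast of 2.00 Å for O6-C5 lay 0.10 Å too long. The other bond shows C5-Br8 of length 1.98 Å at the path's reactant end. Beside it comes C5-Br8 measuring 2.67 Å at the saddle, and the guess of 2.40 Å for C5-Br8 proved 0.27 Å too short. The potential was trained to match ωB97M-V with def2-TZVPD.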